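What has to happen at the reacting atoms in `C[NH:8][N:2]=O.C[N:5](N)[CH3:9]>>C[N:5](N)[N:2]=O.C[NH:8][CH3:9]`, and what does it cost?

Start with what sits on each reacting atom in the drawn structures. Here partner A is `C[N:5]([CH3:9])N`, which bears N5 and C9, and partner B is `C[NH:8][N:2]=O`, which bears N2 and N8. N5 carries three groups: an amino group, a methyl group and the methyl group whose carbon is C9. N8 carries a methyl group and a hydrogen, and it is joined to N2, the nitrogen of the nitroso group. So C9 has to pass from N5 to N8, and N2 has to pass from N8 to N5. Two bonds form, C9-N8 and N5-N2, and two break, C9-N5 and N8-N2. At the transition state the reacting atoms form a ring of four atoms.

What would one predict from this alone? The forecaster reasoned that a carbon corner makes such a ring costly. It reasoned that a methyl group passed across a small ring cannot use inversion geometry. The methyl carbon would then sit poorly bonded between N5 and N8. The forecaster expected the nitroso half of the exchange to run ahead of the methyl half. It reasoned that N5 is a good nucleophile and that N2 readily accepts a lone pair. N8-N2 should therefore have stretched clearly from its reactant value, with C9-N8 only weakly formed. In the forecaster's view the cleavage of N8-N2 would be the more advanced coordinate.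

Now to the transition state itself. The optimised structure has C9-N8 at 2.13 Å and N5-N2 at 1.93 Å and C9-N5 at 2.22 Å and N8-N2 at 1.48 Å at the transition state. For the two breaking bonds the path starts from C9-N5 measuring 1.45 Å at the reactant end of the path and N8-N2 measuring 1.31 Å. Taking C9-N8 on its own: the blind forecast of 2.15 Å for C9-N8 at the transition state was 0.02 Å too long, which counts as a hit. The forecast of 1.80 Å for N8-N2 was 0.32 Å too long.

How far has each bond come? To answer that, note that the bond orders are of Wiberg's kind, in the IAO basis and the charges are IAO charges, at B3LYP-D3(BJ)/def2-SVP. C9-N5 stands at 63% of its change in bond order at the transition state, while C9-N8 stands at 39% of its change in bond order. N5-N2 stands at 34% of its change in bond order, and N8-N2 stands at 30% of its change in bond order. As for the sequence, along the path C9-N5 changes before N5-N2. The guess that the nitroso half would run ahead of the methyl half did not hold. The blind forecast that N8-N2 would be further along than C9-N8 at the transition state is one that the numbers lean against: they put C9-N8 ahead, though not by enough on every measure for a firm call. Where does this point lie between the two ends? The saddle point is central, and the path has a single stage.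

That leaves the cost. Barriers are counted from the separated molecules; unless something else is named they are given in electronic energy, in the gas phase, at ωB97M-V/def2-TZVP//B3LYP-D3(BJ)/def2-SVP. The calculation gives a barrier in electronic energy above the separated molecules at ωB97M-V/def2-TZVP//B3LYP-D3(BJ)/def2-SVP in the gas phase that comes to 95.1 kcal/mol. The blind forecast of 55.0 kcal/mol for the barrier in electronic energy above the separated molecules at ωB97M-V/def2-TZVP//B3LYP-D3(BJ)/def2-SVP in the gas phase was 40.1 kcal/mol too low.

What does it take to bend each partner into shape? The 87.9 kcal/mol of electronic energy to distort partner A, the 11.4 kcal/mol of electronic energy to distort partner B and the electronic interaction energy of -17.7 kcal/mol between them add up to the barrier of 81.6 kcal/mol in electronic energy above the separated molecules at B3LYP-D3(BJ)/def2-SVP in the gas phase.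

And where does the step end? It closes with a -1.0 kcal/mol reaction energy in electronic energy between the separate, relaxed molecules of the two sides at ωB97M-V/def2-TZVP//B3LYP-D3(BJ)/def2-SVP in the gas phase.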